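`COC(=O)CC(C)(C)[C:7]#[CH:3].C[S:9][OH:2]>>COC(=O)CC(C)(C)/[CH:7]=[CH:3]/[S@@:9](C)=[O:2]`

`CC(C)(c1cccc(Cl)c1)[C:7]#[CH:3].C[S:9][OH:2]>>CC(C)(c1cccc(Cl)c1)/[CH:7]=[CH:3]/[S@:9](C)=[O:2]`

The pair shown is made of two reactions of a single class: each time, from left to right as drawn, a syn addition of a sulfenic acid to an alkyne over five centres, giving the vinyl sulfoxide.

The (methoxycarbonyl)methyl member and the 3-chlorophenyl member share the same sulfenic acid, with a methyl group on S9 and the hydrogen H2 on O2. They also share the alkyne end: a C7-C3 triple bond with a hydrogen on C3, and on C7 a carbon bearing two methyl groups. In each member the left-hand side holds two separate molecules, the alkyne and the sulfenic acid, and the right-hand side holds one molecule, the vinyl sulfoxide. The right-hand side has two bonds that the left-hand side lacks: C7-H2 forms and C3-S9 forms. O2-H2 breaks. C7-C3, a triple bond on the left, is a double bond on the right. The sulfur-oxygen bond, drawn single on the left, is drawn double on the right.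

The one changed group sits on the carbon with the two methyl groups. In the (methoxycarbonyl)methyl member it is a methylene carrying a methyl ester; in the 3-chlorophenyl member it is a benzene ring with a chlorine at the meta position. On the left, that group stands in the alkyne, apart from the molecule holding S9, O2 and H2. On both sides, one carbon lies between the group and C7, and C3 lies one atom beyond C7. On the right, S9 stands on C3, one atom beyond that.

The four reaction energies are electronic energies, computed for the gas phase; two reaction energies within 1.0 kcal/mol of each other are too close to call; otherwise the more negative one is named as the lower; both reaction energies are defined alike: the difference between the separate, relaxed molecules of the two sides, with the left-hand side subtracted; the same structures, those optimised at B3LYP-D3(BJ)/def2-SVP, are used at both levels.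

At B3LYP/def2-SVP, -19.8 kcal/mol is computed as the reaction energy of the (methoxycarbonyl)methyl member, -19.6 kcal/mol as that of the 3-chlorophenyl member; with a difference of 0.2 kcal/mol no lower member is named.

Taken at B3LYP-D3(BJ)/def2-SVP, the reaction energy is -28.5 kcal/mol in the (methoxycarbonyl)methyl member's case and -26.5 kcal/mol in the 3-chlorophenyl member's; the (methoxycarbonyl)methyl member's reaction energy is the lower of the two, by 2.0 kcal/mol.

On paper, the 3-chlorophenyl member's reaction forwards and the (methoxycarbonyl)methyl member's backwards add up to an exchange, whose energy is the 3-chlorophenyl member's reaction energy less the (methoxycarbonyl)methyl member's.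

The (methoxycarbonyl)methyl member's reaction energy shifts by -8.7 kcal/mol between B3LYP/def2-SVP and B3LYP-D3(BJ)/def2-SVP; the 3-chlorophenyl member's shifts by -6.9 kcal/mol; with its sign, the difference is +0.2 kcal/mol before and +2.0 kcal/mol after the change, 1.8 kcal/mol apart.

From 200 reactions of this class 279 pairs were formed and counted: signs aside, the median is 6.6 kcal/mol for a reaction energy's shift and 0.4 kcal/mol for a difference's change, and 0.9 kcal/mol bounds the change in eight pairs out of ten; a lower member can be named at B3LYP/def2-SVP in 184 pairs: at B3LYP-D3(BJ)/def2-SVP the same member is lower in 170, the other in none, and the call is too close in 14; this pair is one of the pairs counted for the class.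

For one more pair from the class, take the difference as it stands at B3LYP/def2-SVP and use that value at B3LYP-D3(BJ)/def2-SVP: eight pairs out of ten stay within 0.9 kcal/mol; the ranking is kept in 170 of 184 ranked pairs; for a single reaction energy the median shift is 6.6 kcal/mol: at least twice a difference's 0.4 kcal/mol; whether either level is right in itself, these counts do not say.

This pair's own difference changes by 1.8 kcal/mol between the two settings, outside the rule's 0.9 kcal/mol; and a ranking is possible at B3LYP-D3(BJ)/def2-SVP (the (methoxycarbonyl)methyl member lower) but not at B3LYP/def2-SVP.

How often such an estimate holds was counted on some computed cases of the class; for further cases it may hold less often.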